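Which bonds have to be made and broken in `CC(C)(C)/[CH:5]=[CH:1]\[CH2:8][B:7](C)C>>CC(C)(C)[C@H:5]([B:7](C)C)[CH:1]=[CH2:8]`, and how high is the barrier?

One bond has to form, B7-C5, and one has to break, B7-C8. As drawn, from left to right, this step is a 1,3-borotropic shift of an allylboron compound.

Read the reactant along its chain. B7 is a boron atom bonded to three carbons: two methyl groups and the methylene carbon C8. C8 is bonded to C1, and C1 carries the double bond to C5. C1 and C5 each bear one hydrogen. C5 also bears a tert-butyl group, attached through its quaternary carbon. The double bond is drawn cis, with the tert-butyl group and C8 on the same side. Boron stands at one end of the three-carbon chain C8, C1, C5, and the tert-butyl group stands at the other.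

The change at boron comes with a change in that chain. C8-C1 rises to a double bond, and C1-C5 drops to a single bond, in the same step. The two methyl groups stay on boron, and every hydrogen stays on its carbon.

The product is an isomer of the reactant with boron on C5. C5 now bears four different groups: a hydrogen, the tert-butyl group, B7 and C1. It is a stereocentre, drawn as one of its two mirror forms. C8 is now a terminal methylene, joined to C1 by the new double bond.

Electronic energies in the gas phase, barriers from the reactant at its lowest located minimum; both levels on geometries from B3LYP-D3(BJ)/def2-SVP. Between B3LYP/def2-SVP and B3LYP-D3(BJ)/def2-SVP this step's barrier moves by -1.6 kcal/mol: from 20.9 kcal/mol to 19.3 kcal/mol. For that change the class's median is -2.5 kcal/mol over 47 steps computed alike; eight of ten lie between -3.0 kcal/mol and -1.5 kcal/mol; this step lies inside that span. Add the class's median to a barrier at B3LYP/def2-SVP: in eight of ten or more of these steps the sum lay within 1.0 kcal/mol of the barrier at B3LYP-D3(BJ)/def2-SVP; on a next step of the class allow for as much. This step's own sum, 18.4 kcal/mol, misses its barrier at B3LYP-D3(BJ)/def2-SVP by 0.9 kcal/mol: within the allowance.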